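Which new bonds join these two molecules, and at which atoms?

Start with what sits at the reacting atoms in the drawing: `C[C:5](C)=[S+:2][O-:1].C[C:8]#[C:9]Br>>C[C:5]1(C)[S:2][O:1][C:9](Br)=[C:8]1C`.

The step drawn here, read from left to right, is a 1,3-dipolar cycloaddition of a sulfine (a thiocarbonyl oxide) to an alkyne.

On the left stands the sulfine `C[C:5](C)=[S+:2][O-:1]`: C5 carries two methyl groups and is double-bonded to S2, and S2 carries O1, with a formal positive charge on S2 and a formal negative charge on O1. Its partner is the alkyne `C[C:8]#[C:9]Br`, whose triple bond joins C8, which carries a methyl group, to C9, which carries a bromine atom. On the right stands one molecule, `C[C:8]1=[C:9](Br)[O:1][S:2][C:5]1(C)C`, with a five-membered ring of O1, S2, C5, C8 and C9. Two bonds are new there: C5-C8 forms between the carbon of the sulfine and the methyl-bearing alkyne carbon, and O1-C9 forms between the oxygen and the bromine-bearing carbon. C5-S2 drops to a single bond. The triple bond C8-C9 is a double bond in the product. S2 and O1 carry no formal charge there.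

The geometries come from B3LYP-D3(BJ)/def2-SVP and stay the same at both levels; by reaction energy is meant the difference between the separate, relaxed molecules of the two sides; the comparison is of electronic energies in the gas phase. This step's reaction energy is -51.2 kcal/mol at B3LYP/def2-SVP and -60.1 kcal/mol at B3LYP-D3(BJ)/def2-SVP: the reaction energy shifts by -8.9 kcal/mol. Among the 679 steps counted for this class, the median shift is -8.7 kcal/mol and eight of ten fall between -10.6 kcal/mol and -6.5 kcal/mol; this step is among those counted and lies inside that span. For a further step of this class, the reaction energy at B3LYP-D3(BJ)/def2-SVP is estimated as the one at B3LYP/def2-SVP less 8.7 kcal/mol; 2.2 kcal/mol is the margin, as far as that span reaches from the median; the margin tells how well the one level can stand in for the other in this class, not how accurate either is. Worked on this step, -51.2 kcal/mol less 8.7 kcal/mol makes -59.9 kcal/mol; the calculation at B3LYP-D3(BJ)/def2-SVP has -60.1 kcal/mol; the two values lie 0.2 kcal/mol apart, inside the margin. The def2-SVP basis is too small for the bonds of oxidised sulfur. This step's reaction energy is better taken from ωB97M-V/def2-TZVP, which on the same geometries gives -50.3 kcal/mol.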